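In the azide `N#CC[N:3]=[N+:9]=[N-:8]`, the chain of three nitrogens runs N3, N9, N8. N3 carries the cyanomethyl group, N8 is the bare terminal nitrogen, and N9 stands between them, bonded to no carbon. In the alkyne `C[C:4]#[C:6]C1CCCC1`, the triple bond joins C4 and C6. C4 bears a methyl group and C6 bears a cyclopentyl ring, attached through one of its ring carbons. Neither alkyne carbon carries a hydrogen or a heteroatom.

The azide offers two ends for bonding and the alkyne offers two carbons to receive them, and this gives a fork with two paths. Path 1 is drawn as `N#CC[N:3]=[N+:9]=[N-:8].C[C:4]#[C:6]C1CCCC1>>C[c:4]1[n:3](CC#N)[n:9][n:8][c:6]1C1CCCC1`: N3-C4 forms and N8-C6 forms, giving `C[c:4]1[c:6](C2CCCC2)[n:8][n:9][n:3]1CC#N`. In this product the nitrogen with the cyanomethyl group stands next to the carbon with the methyl group, and the carbon with the cyclopentyl ring stands next to N8. Path 2 is drawn as `N#CC[N:3]=[N+:9]=[N-:8].C[C:4]#[C:6]C1CCCC1>>C[c:4]1[n:8][n:9][n:3](CC#N)[c:6]1C1CCCC1`: N3-C6 forms and N8-C4 forms, giving `C[c:4]1[n:8][n:9][n:3](CC#N)[c:6]1C1CCCC1`. Here the nitrogen with the cyanomethyl group stands next to the carbon with the cyclopentyl ring, and the carbon with the methyl group stands next to N8. Both products hold a five-membered ring of three nitrogens and two carbons, and they differ only in where the substituents stand.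

The forecaster judged that the electronic bias would be weak. It reasoned that methyl and cyclopentyl, both saturated alkyl groups, would leave the two alkyne carbons almost equivalent. The forecaster thought that the cyanomethyl group on N3 would pick neither carbon decisively. The forecaster reasoned that the carbon reached by N3 would end up beside the cyanomethyl group. On path 1 that carbon would be C4 with its methyl group, and the cyclopentyl ring would lie beside the bare N8. On path 2 the forecaster pictured the cyclopentyl ring and the cyanomethyl chain forced into one tight corner, and that contact was expected to add to the barrier of path 2. The forecaster expected that path 1 would have the lower barrier.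

The level is ωB97M-V/def2-TZVP//B3LYP-D3(BJ)/def2-SVP in the gas phase, the energies are given in electronic energy and a barrier is counted from the separated molecules, unless something else is named. The blind forecast that path 1 would have the lower barrier does not hold: the barrier in electronic energy above the separated molecules at ωB97M-V/def2-TZVP//B3LYP-D3(BJ)/def2-SVP in the gas phase on path 2, 19.1 kcal/mol, and that on path 1, 19.4 kcal/mol, are about the same. On the size of the gap, the barrier in electronic energy above the separated molecules at ωB97M-V/def2-TZVP//B3LYP-D3(BJ)/def2-SVP in the gas phase of path 1 and that of path 2 lie 0.3 kcal/mol apart, which counts as about the same. Path 2 and path 1 lie too close to name a winner.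

Each transition state holds the four reacting atoms N3, N8, C4 and C6, paired one way on path 1 and the other way on path 2. For the bonding and the charges at these points, the charges are IAO charges and the bond orders are of Wiberg's kind, in the IAO basis, at B3LYP-D3(BJ)/def2-SVP. The transition state is early in both paths. The two paths are about the same in the mean share of their change in bond order that the two forming bonds have made, the charge on N3, the charge on N8 and the synchronicity, all at the transition state.

The next atoms to look at are the two alkyne carbons, each read with the nitrogen it bonds to in view. On path 1, where N3 bonds to C4 and N8 bonds to C6, the calculation has a charge of -0.01 e on C4 at the transition state of path 1 and a charge of -0.06 e on C6. On path 2, where N3 bonds to C6 and N8 bonds to C4, the optimised structure has a charge of -0.01 e on C6 at the transition state of path 2 and a charge of -0.05 e on C4.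

The far end of the fork comes next, with each ring closed. For the two ring products, the reaction energy in electronic energy between the separate, relaxed molecules of the two sides at ωB97M-V/def2-TZVP//B3LYP-D3(BJ)/def2-SVP in the gas phase on path 2, -73.5 kcal/mol, and that on path 1, -74.1 kcal/mol, are about the same. The barrier in electronic energy above the separated molecules at B3LYP-D3(BJ)/def2-SVP in the gas phase on path 2, 13.0 kcal/mol, and that on path 1, 13.5 kcal/mol, are about the same.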